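A: Look at the step as drawn, `C/[N:7]=[C:1](\C)[CH-:8][N+:6]#[C:5]C1OCCO1>>C[n:7]1[c:1](C)[cH:8][n:6][c:5]1C1OCCO1`: C5-N7 has to be made, and the drawing has no bond breaking.

B: What kind of step do we call that?

A: As drawn, from left to right, this step is a ring closure of a C-imidoyl nitrile ylide to an imidazole.

B: What does the drawing ask of the atoms around the new bond?

A: In the reactant, C8 carries the negative charge and N6 the positive one. C5-N6 is drawn as a triple bond there, and C5 holds the ring with two oxygens. C5-N6 drops to a double bond, and C1-N7 drops to a single bond. C8-C1 rises to a double bond. N7 and C1 each keep their methyl group.

B: And the product?

A: The product `Cc1cnc(C2OCCO2)n1C` has a new five-membered ring, drawn with two nitrogens in it.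

B: Then let us ask about the climb to the saddle point. Which energy do we quote for this ring closure? Counted from where? Does the number move with the level? Does it move with a continuum medium?

A: One convention goes ahead of any number: energies are given in electronic energy at ωB97M-V/def2-TZVP//B3LYP-D3(BJ)/def2-SVP in the gas phase, unless something else is named, and a barrier is counted from the reactant at its lowest located minimum.

B: How high is the climb on that count?

A: The calculation has a barrier in electronic energy above the reactant at its lowest located minimum at ωB97M-V/def2-TZVP//B3LYP-D3(BJ)/def2-SVP in the gas phase that comes to 2.9 kcal/mol.

B: The path also has a minimum of its own at the reactant end. What does a count from that point give?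

A: From that point there is a barrier in electronic energy above the minimum at the reactant end of the path at ωB97M-V/def2-TZVP//B3LYP-D3(BJ)/def2-SVP in the gas phase that comes to 1.4 kcal/mol.

B: Now keep the geometries and change the level. What comes out?

A: On the geometries optimised at B3LYP-D3(BJ)/def2-SVP, the saddle point's and those of the minima on both sides, the barrier in electronic energy above the reactant at its lowest located minimum in the gas phase comes to 4.2 kcal/mol at B3LYP-D3(BJ)/def2-SVP, 4.0 kcal/mol at PBE0-D3(BJ)/def2-SVP, 4.3 kcal/mol at ωB97X-D/def2-SVP and 2.9 kcal/mol at ωB97M-V/def2-TZVP.

B: And each one beside the level of the geometries?

A: Set against B3LYP-D3(BJ)/def2-SVP, PBE0-D3(BJ)/def2-SVP//B3LYP-D3(BJ)/def2-SVP moves the barrier, counted from the reactant at its lowest located minimum, by 0.2 kcal/mol, which counts as about the same, both in electronic energy in the gas phase. Next, set against B3LYP-D3(BJ)/def2-SVP, ωB97X-D/def2-SVP//B3LYP-D3(BJ)/def2-SVP moves the barrier, counted from the reactant at its lowest located minimum, by 0.1 kcal/mol, which counts as about the same, both in electronic energy in the gas phase.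

B: What happens once a continuum surrounds the molecule?

A: Take the two models of the one medium. Going from the gas phase to a conductor-like polarizable continuum model of acetonitrile at B3LYP-D3(BJ)/def2-SVP, in electronic energy, moves the barrier, counted from the reactant at its lowest located minimum, by 0.6 kcal/mol, which counts as about the same. Then, going from the gas phase to the SMD (solvation model based on density) continuum model of acetonitrile at B3LYP-D3(BJ)/def2-SVP, in electronic energy, moves the barrier, counted from the reactant at its lowest located minimum, by 0.5 kcal/mol, which counts as about the same.

B: And the other medium?

A: Again there are two models. Going from the gas phase to a conductor-like polarizable continuum model of toluene at B3LYP-D3(BJ)/def2-SVP, in electronic energy, moves the barrier, counted from the reactant at its lowest located minimum, by 0.3 kcal/mol, which counts as about the same. Then, going from the gas phase to the SMD (solvation model based on density) continuum model of toluene at B3LYP-D3(BJ)/def2-SVP, in electronic energy, moves the barrier, counted from the reactant at its lowest located minimum, by 0.0 kcal/mol, which counts as about the same.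

B: Where does the step lead, once C5-N7 has closed the ring?

A: The step has a -68.1 kcal/mol reaction energy in electronic energy between the minima at the two ends of the path at ωB97M-V/def2-TZVP//B3LYP-D3(BJ)/def2-SVP in the gas phase. The same path shows a -63.2 kcal/mol reaction energy in electronic energy between the minima at the two ends of the path at B3LYP-D3(BJ)/def2-SVP in the gas phase.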